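The phenyl member is `C[C:1]1(C)[S:6][CH:2]=[CH:4][CH:3]=[C:5]1c1ccccc1>>C[C:1](C)=[C:5](c1ccccc1)/[CH:3]=[CH:4]\[CH:2]=[S:6]`; the propanoyl member is `CCC(=O)[C:5]1=[CH:3][CH:4]=[CH:2][S:6][C:1]1(C)C>>CCC(=O)[C:5](/[CH:3]=[CH:4]\[CH:2]=[S:6])=[C:1](C)C`. Each of the two reactions drawn here, read from left to right, is a six-electron ring opening of a 2H-thiopyran, in which the bond from sulfur to the saturated ring carbon breaks, to an open-chain thiocarbonyl compound with a cis middle double bond.

Common to both reactions is the ring: each reactant holds a six-membered ring of five carbon atoms and one sulfur atom. Two methyl groups sit on C1, the saturated ring carbon, which is bonded to S6 and C5. S6 is also bonded to C2, and the ring double bonds are C4-C2 and C5-C3. In both members S6-C1 breaks, and no bond forms between atoms that were unbonded. The other changes are changes of bond order between atoms already bonded: S6-C2 rises to a double bond, C1-C5 rises to a double bond, and C3-C4 rises to a double bond, while C5-C3 drops to a single bond and C4-C2 drops to a single bond. The group that is changed stands on C5: a phenyl ring in the phenyl member, and a propanoyl group, attached through its carbonyl carbon, in the propanoyl member. C5 is directly bonded to C1, an end of the breaking bond, and C5 is itself an end of C1-C5 and C5-C3. Each product is an open chain running from S6 through C2, C4, C3 and C5 to C1, with a thioaldehyde at one end and, at the other, a carbon-carbon double bond carrying the two methyl groups on C1 and the phenyl or propanoyl group on C5.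

Each structure is optimised at B3LYP-D3(BJ)/def2-SVP, and the harmonic frequencies are computed on it at the same level; which barrier is the lower is said only for gaps over 1.0 kcal/mol; a barrier means, for both members, the height above the reactant at its lowest located minimum; the level B3LYP-D3(BJ)/def2-SVP and the gas phase hold for every barrier here; for the free energies every molecule counts as an ideal gas at 1 atm and 298.15 K. In electronic energy the barrier is 22.6 kcal/mol for the phenyl member and 24.3 kcal/mol for the propanoyl member; the phenyl member's is the lower by 1.7 kcal/mol. In free energy, the phenyl member has a barrier of 21.1 kcal/mol and the propanoyl member one of 22.8 kcal/mol: the two lie 1.7 kcal/mol apart, and the phenyl member has the lower barrier. The change from electronic energy to free energy moves the phenyl member's barrier by -1.5 kcal/mol and the propanoyl member's by -1.5 kcal/mol; the gap, the propanoyl member's barrier less the phenyl member's, stays at +1.7 kcal/mol: no move, to the tenth. Across 263 counted pairs of 242 reactions in this class, 1.6 kcal/mol is the median size of a barrier's move and 0.2 kcal/mol that of a gap's; eight of ten gaps move by 0.7 kcal/mol or less; among the 160 pairs with a called gap in electronic energy the order is the same in free energy for 150, the other way round for none and too close to call for 10; the count holds this pair too. As for a further pair of this class, the gap in electronic energy carries over to free energy as it is, within 0.7 kcal/mol in eight cases of ten; a single barrier is another matter: its median move, 1.6 kcal/mol, is at least twice the gap's, 0.2 kcal/mol; these numbers are on the change of the kind of energy alone, not on how true the harmonic treatment is. The gap of this pair moves by 0.0 kcal/mol, which lies within the 0.7 kcal/mol of eight in ten; the phenyl member has the lower barrier in electronic energy and in free energy alike: the order holds.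

How often such an estimate holds was counted on some computed cases of the class; for further cases it may hold less often.

B3LYP-D3(BJ)/def2-SVP puts the electronic barriers too low: on the same geometries ωB97M-V/def2-TZVP gives 30.7 kcal/mol for the phenyl member and 31.1 kcal/mol for the propanoyl member. By those values the two barriers are too close to rank. In free energy, by the same corrections as above, they become 29.2 kcal/mol for the phenyl member and 29.6 kcal/mol for the propanoyl member, so there the two barriers are too close to rank.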